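Bonds to make and break in `c1([c:4]c(OC[CH:1]=[CH2:9])c(c(c1)O)C(CCC(C)C)=O)CC(c1ccccc1)=O>>C(C)(CCC(=O)c1c2OC[CH:1][CH2:9][c:4]2c(cc1O)CC(c1ccccc1)=O)C`: C9-C4 forms, C9-C1 turns into a single bond, and no drawn bond breaks outright. This is a six-membered ring closure by an aryl radical on an allyl group. Reading the left side: C4 is the open aryl carbon, drawn with no hydrogen. One ring neighbour of C4 carries the ether oxygen of the allyl group, the other a methylene bearing a benzoyl group. C9 is the terminal alkene carbon, C1 the inner one, and C1 is joined to the methylene on the ether oxygen. On the right side C4 and C9 are bonded, the ether oxygen, C1 and C9 belong to the new ring, and the radical centre sits on C1. Two questions here: how far apart are C9 and C4 in the transition structure, and how much has the alkene bond stretched there? Take the alkene bond in the reactant, which has a C9-C1 separation of 1.32 Å at the reactant end of the path. The calculation shows C9-C4 at 2.30 Å at the saddle point, beside C9-C1 of length 1.34 Å in the transition structure. The new ring carries C9-C4 measuring 1.51 Å in the path's last minimum, beside C9-C1 at 1.48 Å in the path's last minimum. Now the energetics: how high does the barrier lie, and where does the step come out? For these, gas-phase electronic energy is meant, measured from the minimum at the start of the path. The source of the energies and geometries is the neural network potential OrbMol v2. This closure has a barrier of 7.9 kcal/mol. For the whole step, the calculation returns a -38.6 kcal/mol reaction energy between the two end minima. The barrier comes from one starting conformer. The potential was trained to match ωB97M-V in def2-TZVPD.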